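The five-membered lactone `O=C1OC[CH:7]=[CH:8]1` has its ring carbonyl group bonded directly to C8, while C7 is bonded to the ring methylene group, which carries the ring oxygen. C7 and C8 share the double bond of the ring. The partner is the nitrile ylide `[CH:3]#[N+:5][CH2-:6]`. In it the methine carbon C3 is triply bonded to N5, which bears a formal positive charge, and N5 is bonded to the methylene end C6, which bears a formal negative charge.

The two ends of the ylide can add across the double bond in two ways. On path 2, drawn as `[CH:3]#[N+:5][CH2-:6].O=C1OC[CH:7]=[CH:8]1>>O=C1OC[C@H:7]2[CH:3]=[N:5][CH2:6][C@@H:8]12`, C3-C7 and C6-C8 form. On path 1, drawn as `[CH:3]#[N+:5][CH2-:6].O=C1OC[CH:7]=[CH:8]1>>O=C1OC[C@H:7]2[CH2:6][N:5]=[CH:3][C@@H:8]12`, C3-C8 and C6-C7 form. In both products C7-C8 drops to a single bond, and the lactone gains a second ring. That new ring holds a carbon-nitrogen double bond, and the carbon of this double bond is attached to C7 on path 2 and to C8 on path 1.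

From these structures the forecaster reasoned that C6 would act as the nucleophilic, carbanion-like end and C3 as the electrophilic end, which is probably mistaken, as the nucleophilic end of a simple nitrile ylide is usually the nitrile carbon, here C3. The forecaster argued that the carbonyl group would polarize the double bond. It reasoned that C7 would be the acceptor position, and that C8 would take up the negative charge next to the carbonyl group. On the forecaster's view of the ylide, path 1 should then pair the matched ends, with C6 going to C7 and C3 going to C8. Path 2 would place negative charge on C7, with no stabilizing group there, and would ask C3 to bond to an electron-poor carbon. The forecaster expected that path 1 would have the lower barrier, and that a clear gap would separate the two paths.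

Now the energies. What follows is electronic energy at ωB97M-V/def2-TZVP on geometries from B3LYP-D3(BJ)/def2-SVP in the gas phase, with each barrier counted from the separated molecules, wherever nothing else is named. On the order of the two barriers, the blind forecast that path 1 would have the lower barrier does not hold: the barrier in electronic energy above the separated molecules at ωB97M-V/def2-TZVP//B3LYP-D3(BJ)/def2-SVP in the gas phase on path 2, 2.7 kcal/mol, is lower than that on path 1, 4.9 kcal/mol. The blind forecast of 2.5 kcal/mol for the gap by which path 1 would lie below the other, both barriers taken in electronic energy above the separated molecules at ωB97M-V/def2-TZVP//B3LYP-D3(BJ)/def2-SVP in the gas phase, came out 4.7 kcal/mol too large. In the calculation, the barrier in electronic energy above the separated molecules at ωB97M-V/def2-TZVP//B3LYP-D3(BJ)/def2-SVP in the gas phase of path 1 lies 2.2 kcal/mol above that of path 2, and path 2 is favoured over path 1, of the paths computed. Turning to the two products, the reaction energy in electronic energy between the separate, relaxed molecules of the two sides at ωB97M-V/def2-TZVP//B3LYP-D3(BJ)/def2-SVP in the gas phase on path 2, -74.0 kcal/mol, and that on path 1, -73.3 kcal/mol, are about the same.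

The remaining question is how the two transition states are built. By bond order is meant the Wiberg bond order in the IAO basis, at B3LYP-D3(BJ)/def2-SVP. The transition state is early in both paths. The geometry of path 2 comes first, with its two forming bonds C3-C7 and C6-C8. In the optimised structure, C6-C8 at the transition state of path 2, 2.55 Å, is longer than C3-C7, 2.31 Å. For path 1, whose forming bonds are C3-C8 and C6-C7, C3-C8 at the transition state of path 1, 2.41 Å, and C6-C7, 2.44 Å, are about the same, and at the transition state of path 1, C6-C7 and C3-C8 are about equally far along.

The two saddle points can then be set side by side. The synchronicity at the transition state of path 1, 0.91, is larger than that at the transition state of path 2, 0.81. As for progress in bond order, the mean share of their change in bond order that the two forming bonds have made at the transition state of path 2, 25%, and that at the transition state of path 1, 24%, are about the same. One further comparison concerns the barriers themselves. The barrier in electronic energy above the separated molecules at B3LYP-D3(BJ)/def2-SVP in the gas phase on path 2, -0.1 kcal/mol, is lower than that on path 1, 2.0 kcal/mol.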